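Bonds to make and break in `CC[S@@:9](=[O:1])[S:5][CH3:2]>>CC[S:9][OH:1].[S:5]=[CH2:2]`: H2-O1 forms, H2-C2 and S5-S9 break. As drawn, from left to right, this step is a syn elimination of a thiosulfinate over five centres, giving a thiocarbonyl compound and a sulfenic acid. The one molecule on the left, `CC[S@@:9](=[O:1])[S:5][CH3:2]`, has an ethyl group and a doubly bonded O1 on S9, and S5 links S9 to the methyl carbon C2. S9 is a stereocentre as drawn. H2 is one of the three hydrogens on C2 in the reactant and sits on O1 in the product. S9-O1 drops to a single bond. C2-S5 rises to a double bond. The reacting atoms H2, O1, S9, S5 and C2 form a ring of five atoms at the transition state. The right side holds two molecules. The first, `CC[S:9][OH:1]`, is the sulfenic acid, with the chain S9, O1, H2 and no stereocentre drawn. The second, `[CH2:2]=[S:5]`, is the thiocarbonyl compound, made of S5 doubly bonded to C2, and C2 carries two hydrogens. Throughout this class one molecule becomes two; the geometries, the harmonic frequencies and the energies all come from one level, B3LYP-D3(BJ)/def2-SVP in the gas phase; each reaction energy is the difference between the separate, relaxed molecules of the two sides: what the product side has, less what the reactant side has. The correction of this step is -2.8 kcal/mol: its reaction energy is 22.3 kcal/mol in electronic energy and 19.5 kcal/mol with zero-point energy. Zero-point energy is what vibrations hold even at absolute zero; two molecules made from one have fewer vibrations together than the one had. Over all 8,144 computed steps in which one molecule becomes two, whatever their class, none larger than 24 non-hydrogen atoms, the median of the corrections is -3.8 kcal/mol and four in five fall between -5.0 kcal/mol and -2.4 kcal/mol; so a step of no known class is estimated by its electronic reaction energy less 3.8 kcal/mol, with 1.4 kcal/mol as the margin. For the 83 steps counted in this class alone the correction has a median of -2.5 kcal/mol and spans -2.8 kcal/mol to -2.0 kcal/mol in four cases of five; this step lies at the lower end of that range. The finer rule puts the reaction energy with zero-point energy of a further step of the class at its electronic reaction energy less 2.5 kcal/mol, margin 0.5 kcal/mol (how far that range reaches from its median); such a margin covers the correction alone and says nothing of how accurate either reaction energy is. This step by the coarser rule: 18.5 kcal/mol, against 19.5 kcal/mol from the calculation, a gap of 1.0 kcal/mol, inside that rule's margin of 1.4 kcal/mol. With the class's median instead, 22.3 kcal/mol less 2.5 kcal/mol makes 19.8 kcal/mol, 0.3 kcal/mol away from the computed 19.5 kcal/mol, inside the class's margin of 0.5 kcal/mol; here the class's rule comes nearer.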